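`CN(C)C(=O)[C@@H:2](C)[CH2:8][N+:3](C)(C)[O-:5]`

You have three bonds to watch here: H2-O5 has to be made, while H2-C2 and C8-N3 have to be broken. Read them off this reaction: `CN(C)C(=O)[C@@H:2](C)[CH2:8][N+:3](C)(C)[O-:5]>>CN(C)C(=O)[C:2](C)=[CH2:8].C[N:3](C)[OH:5]`. The step drawn here, read from left to right, is a Cope elimination.

What do you have on the left? A single molecule, `C[C@@H:2]([CH2:8][N+:3](C)(C)[O-:5])C(=O)N(C)C`, an amine oxide: N3 carries a formal positive charge and is bonded to two methyl groups, to C8 and to O5, and O5 carries a formal negative charge. What sits at C2? Four different partners: H2, a methyl group, the carbonyl carbon of the dimethylamide group, and the methylene carbon C8. And on the right? Two separate molecules. One is the unsaturated amide `[CH2:8]=[C:2](C)C(=O)N(C)C`. The other is the neutral hydroxylamine `C[N:3](C)[OH:5]`, in which N3 bears two methyl groups and O5. Now trace the atoms for yourself. H2 passes from C2 to O5, N3 leaves C8 and departs with O5 in the second molecule, and C2-C8 rises to a double bond. Where are the formal charges on the right? You will find none there.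

The geometries come from B3LYP-D3(BJ)/def2-SVP and stay the same at both levels; reaction energies are differences between the separate, relaxed molecules of the two sides; all energies are electronic energies in the gas phase. This step's reaction energy reads 0.5 kcal/mol at B3LYP/def2-SVP and 8.7 kcal/mol at B3LYP-D3(BJ)/def2-SVP; the shift is +8.2 kcal/mol. Over 61 counted steps of this class, the shift has a median of +8.2 kcal/mol, eight of ten from +6.5 kcal/mol to +10.3 kcal/mol; among those counted, this step lies inside that span. Given a further step of the class, add 8.2 kcal/mol to the value at B3LYP/def2-SVP, and the result estimates its reaction energy at B3LYP-D3(BJ)/def2-SVP, with a margin of 2.1 kcal/mol, as far as that span reaches from the median; that margin is on the change of level alone. Worked on this step, 0.5 kcal/mol plus 8.2 kcal/mol makes 8.7 kcal/mol: the value at B3LYP-D3(BJ)/def2-SVP, to the tenth.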